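A: The problem as set. Take the step `[H]/N=[C:8]1\[NH:2][C:4]1(C)[C:9](N)=O>>[H]/N=[C:8]([C:9](N)=O)\[C:4](C)=[N:2]/[H]`, in which one molecule gives one molecule. How high is the barrier, and what is the reaction energy? For the convention, energies are given in electronic energy at B3LYP-D3/TZVP in the gas phase, unless something else is named, and a barrier is counted from the reactant as the data set optimised it on its own.

B: The RGD1 data set reports no path followed from this saddle point at a DFT level; it assigned the saddle point to this reaction with a trained classifier; the energies, at B3LYP-D3/TZVP, are the set's own, and the bond orders and charges are ours, at B3LYP-D3(BJ)/def2-SVP on the set's geometries.

A: I begin with the drawn structures. In the reactant C8, N2 and C4 make a three-membered ring. C8 carries an imine nitrogen outside the ring. C4 carries a methyl group and the carboxamide carbon C9.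

B: And in the product?

A: The ring is gone. C8-N2 breaks, C9-C4 breaks, and C9-C8 forms. The carboxamide group stands on C8 in the product, and C4 is drawn with a double bond to N2.

B: What kind of transition state does that make?

A: The reacting atoms C9, C8, N2 and C4 form a ring of four atoms.

B: What would one say about the barrier from the structures alone?

A: The forecaster reasoned that breaking a ring carbon-nitrogen bond in a neutral molecule with no outside help should demand charge separation. It reasoned that an acyl-type group should migrate reluctantly, since its carbonyl would pull density from the migrating carbon. The forecaster thought that opening the small ring and support from the outer imine nitrogen at C8 would take some of the cost away.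

B: And what comes out?

A: The calculation gives a 61.7 kcal/mol barrier in electronic energy at B3LYP-D3/TZVP in the gas phase (above the reactant as the data set optimised it on its own). On the barrier: the blind forecast of 38.0 kcal/mol for the barrier in electronic energy at B3LYP-D3/TZVP in the gas phase (above the reactant as the data set optimised it on its own) lies 23.7 kcal/mol under the calculated value.

B: Now the geometry. Where is C9 at the saddle point?

A: The forecaster pictured a bridged carboxamide carbon. It expected the old bond from C9 to be stretched and the new one to be the longer of the two, since ring opening should run ahead of the migration.

B: The lengths, then.

A: The calculation places the saddle point at lengths of 2.25 Å for C9-C8 and 1.95 Å for C9-C4 and 2.44 Å for C8-N2 at the transition state. On the new bond: the forecast of 2.15 Å for C9-C8 is 0.10 Å shorter than the calculated value and counts as a hit. On the old bond: the forecast of 1.95 Å for C9-C4 is exactly the calculated value and counts as a hit.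

B: Lengths are one gauge. How far has each bond changed in bond order?

A: A word on definitions: bond orders are Wiberg bond orders in the IAO basis and charges are IAO charges, at B3LYP-D3(BJ)/def2-SVP on the data set's geometries. For the ring bond, C8-N2 has made 78% of its change in bond order at the transition state. For the two bonds of the migrating carbon, C9-C4 has made 58% of its change in bond order, and C9-C8 has made 24% of its change in bond order.

B: What of the bond between C4 and N2?

A: The calculation gives a bond order of 1.47 for C4-N2.

B: Is there charge separation to see?

A: The calculation finds N2 with a charge of -0.59 e and C8 with a charge of 0.15 e.

B: And the position of the saddle point overall?

A: By the averaged measure, the three forming and breaking bonds have made 54% of their change in bond order on average, and the saddle point is central.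

B: That leaves the energy balance between the two sides.

A: The calculation gives a reaction energy in electronic energy at B3LYP-D3/TZVP in the gas phase (between the molecules of the two sides, each as the data set optimised it on its own) that comes to -22.1 kcal/mol.

B: And the way back?

A: For the back reaction the calculation gives a reverse barrier in electronic energy at B3LYP-D3/TZVP in the gas phase (above the product as the data set optimised it on its own) that comes to 83.8 kcal/mol.

The answer: a barrier of 61.7 kcal/mol in electronic energy at B3LYP-D3/TZVP in the gas phase (above the reactant as the data set optimised it on its own); a reaction energy of -22.1 kcal/mol in electronic energy at B3LYP-D3/TZVP in the gas phase (between the molecules of the two sides, each as the data set optimised it on its own).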